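We begin with what this step makes and unmakes on the board: `[RhH:1]<-1(<-[C-]#[O+])(<-[CH:3](=[CH2:4]1)CCc1cc(=O)c2c(cccc2)[nH]1)(<-[C-]#[O+])<-[P](C(C)C)(C(C)C)C(C)C>>[Rh:1]([C@H:3](CCc1[nH]c2c(c(c1)=O)cccc2)[CH3:4])(<-[C-]#[O+])(<-[C-]#[O+])<-[P](C(C)C)(C(C)C)C(C)C`

By the drawing, C4-H1 forms, and Rh1-H1 and Rh1-C4 break. The origin of structures and energies is OrbMol v2, a neural network potential. An arrow marks a ligand atom that lends electrons to the metal, and arrows from neighbouring carbons stand for one side-on hold. Reading the left side, we find H1 and the side-on C3-C4 alkene on Rh1. The ligands of Rh1 at the start include triisopropylphosphine and two carbon monoxide ligands. Those ligands stay on Rh1 through the step. The chain on C3 runs through a pair of methylene groups to a quinolone, a ring carrying a carbonyl and a ring nitrogen, fused to a benzene ring. What happens here is an insertion of an alkene into a rhodium-hydrogen bond that gives the branched alkyl. On the right side Rh1 holds C3, and C4 has become a methyl group carrying the former H1. At the start the alkene lies across the line from Rh1 to H1, so its turn is part of the climb.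

A forecaster saw a note on the starting form, the drawing and the kind of step, and no number. It reasoned that C3 and C4 had to turn into one plane with Rh1 and H1, and that this turn would add to the barrier by giving up some of the metal's back-donation into the alkene, already scarce with carbon monoxide on the metal. It sent the hydrogen to terminal C4, the less hindered carbon, left Rh1 on substituted C3, and charged a little extra for a metal on a secondary carbon beside the triisopropylphosphine. It treated the quinolone chain as a remote bulky alkyl group with little electronic say, and since hydride migration on rhodium was usually easy, it settled on a moderate barrier. For the product it pictured a roughly square-planar alkyl with an open site, perhaps eased by a weak agostic contact, and it judged that the bonds gained nearly offset the bonds lost, leaving the step mildly uphill. An uphill step suggested a somewhat late saddle point, yet it held that such saddle points kept the metal-hydrogen bond almost whole, with Rh1-H1 only slightly stretched and C4-H1 still long.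

Now we put the calculation beside that forecast. OrbMol v2 imitates ωB97M-V/def2-TZVPD, and a small network taught at this level on like steps corrected the electronic energies. The electronic energies include no zero-point energy, and a hydrogen moves in this step. Forms with the ligands rearranged were not computed. Counting starts at the first minimum, in gas-phase electronic energy. The climb ends at a saddle point 16.3 kcal/mol above the start. The barrier is that of a single initial conformer. The guess for the barrier, 13.0 kcal/mol, came out 3.3 kcal/mol too low. Counted from the start, the final form is 3.9 kcal/mol lower. On the end minus the start the forecaster gave 5.0 kcal/mol, which is 8.9 kcal/mol too high.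

Next we trace the loop of Rh1, H1, C4 and C3, the atoms that carry the hydrogen across. Rh1-H1 moves from 1.56 Å before the step to 1.61 Å at the transition state. The guess for Rh1-H1 at the saddle, 1.64 Å, proved 0.03 Å too long. At the saddle point C4-H1 is 1.61 Å, after the step 1.09 Å. On C4-H1 in the transition structure the forecaster named 1.70 Å, which is 0.09 Å too long. Rh1-C4 is 2.23 Å at the saddle, and Rh1-C3 is 2.12 Å in the transition structure. C3-C4 passes from 1.39 Å through 1.43 Å at the transition state to 1.53 Å. We finish with the corners of the loop. At the transition state the angle C3-Rh1-H1 comes to 76°, and the angle Rh1-H1-C4 is 87° in the transition structure.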